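`C=[C:4]([N:6]=O)/[C:5](C)=[N:1]/O`

What barrier does this rearrangement of one molecule have at each of two levels of calculation, where does the difference between them stand among the steps of its class, and what is to be allowed for on a next step of that class? As drawn, C4 bears a terminal methylene and the nitroso nitrogen N6, and C5 bears a methyl group and the oxime nitrogen N1, which carries a hydroxy group: `C=[C:4]([N:6]=O)/[C:5](C)=[N:1]/O>>C=[C:4]=[C:5](C)[N:1](O)[N:6]=O`. A nitrogen-nitrogen bond forms, a carbon-nitrogen bond breaks, a carbon-carbon single bond becomes a double bond and a carbon-nitrogen double bond becomes a single bond: this step and the other members of its class, steps that start from one molecule, taken from a public data set and computed anew, share this pattern of bonds. The class takes in which changing bonds share an atom and leaves out all else in a structure; in size the members go up to 9 non-hydrogen atoms. The reactant is an oxime in which a single bond, C5-C4, joins two double bonds: the one from C4 to the methylene carbon and the one from C5 to N1. N1 and N6 stand on neighbouring carbons. In the step the nitroso nitrogen N6 passes from C4 to N1: C4-N6 breaks and N1-N6 forms. At the saddle point N1, N6, C4 and C5 form a ring of four atoms. C5-C4 rises to a double bond, and C5-N1 drops to a single bond. The product is an allene, with C4 double-bonded to both the methylene carbon and C5, and N1 now bears C5, the hydroxy group and the nitroso nitrogen N6. Geometries from B3LYP-D3(BJ)/def2-SVP; on them electronic energies in the gas phase, barriers from the minimum at the reactant end of the path. At B3LYP-D3(BJ)/def2-SVP this step's barrier is 45.4 kcal/mol, at ωB97M-V/def2-TZVP 51.9 kcal/mol: a move by +6.5 kcal/mol. Among the 67 steps of its class computed alike the median move is +2.0 kcal/mol; between -0.9 kcal/mol and +4.8 kcal/mol lie eight of ten: this step lies over the upper end of that span. The class's median move, +2.0 kcal/mol, is smaller than the allowance, so it is the allowance that counts; the barrier at ωB97M-V/def2-TZVP of a next step computed alike is estimated by its barrier at B3LYP-D3(BJ)/def2-SVP with the class's median added, give or take 2.9 kcal/mol: the sum lay that near in eight of ten or more of the steps counted. This step's own barriers, 45.4 kcal/mol at B3LYP-D3(BJ)/def2-SVP and 51.9 kcal/mol at ωB97M-V/def2-TZVP, differ by 6.5 kcal/mol; once the median is added the distance is 4.5 kcal/mol (the sum: 47.4 kcal/mol): outside the allowance. This step is itself among the 67 steps counted.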